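`C[O:8][N:3](C)[OH:6].[H]/[N:9]=[N:5]\[H]`

Four bonds carry the step: N9-H6 forms and N5-O8 forms, while H6-O6 breaks and O8-N3 breaks. The reaction as drawn is `C[O:8][N:3](C)[OH:6].[H]/[N:9]=[N:5]\[H]>>C[N:3]=[O:6].C[O:8][NH:5][NH2:9]`.

What does each molecule hand over? In `C[O:8][N:3](C)[OH:6]` the nitrogen N3 bears a methyl group, a methoxy group through O8 and a hydroxyl group through O6. The partner `[H]/[N:9]=[N:5]\[H]` is two nitrogen atoms joined by a double bond, each with a hydrogen atom. The methoxy oxygen O8 passes to N5 and the hydroxyl hydrogen H6 passes to N9.

What is left behind? N3 keeps its methyl group and O6, and N3-O6 rises to a double bond, which gives `CN=O`. On the other side N5-N9 drops to a single bond, and the product is `CONN`.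

How are the reacting atoms arranged at the saddle point? N3, O6, H6, N9, N5 and O8 form a ring of six atoms there, and all the changes take place in the same step.

How high is the barrier, and how does the number depend on the level named beside it? One convention is needed for that: the level is B3LYP-D3(BJ)/def2-SVP in the gas phase and the energies are given in electronic energy, unless something else is named; a barrier is counted from the separated molecules. The saddle point and the minima on both sides were optimised at that level, and every other level is a single point on those structures.

What does leaving out the dispersion term of the name do, with the basis set kept? The calculation finds that, in electronic energy in the gas phase, the change from B3LYP-D3(BJ)/def2-SVP to B3LYP/def2-SVP//B3LYP-D3(BJ)/def2-SVP raises the barrier, counted from the separated molecules, by 4.6 kcal/mol.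

What comes of the next level in the series? Here, in electronic energy in the gas phase, the change from B3LYP-D3(BJ)/def2-SVP to M06-2X/def2-TZVP//B3LYP-D3(BJ)/def2-SVP raises the barrier, counted from the separated molecules, by 19.9 kcal/mol.

And the remaining one? For this level, in electronic energy in the gas phase, the change from B3LYP-D3(BJ)/def2-SVP to ωB97M-V/def2-TZVP//B3LYP-D3(BJ)/def2-SVP raises the barrier, counted from the separated molecules, by 17.2 kcal/mol.

Which barriers stand behind these shifts? The optimisation's own level yields a barrier of 24.0 kcal/mol in electronic energy above the separated molecules at B3LYP-D3(BJ)/def2-SVP in the gas phase. Next in the series is a barrier of 28.6 kcal/mol in electronic energy above the separated molecules at B3LYP/def2-SVP//B3LYP-D3(BJ)/def2-SVP in the gas phase. The third entry is a barrier of 43.9 kcal/mol in electronic energy above the separated molecules at M06-2X/def2-TZVP//B3LYP-D3(BJ)/def2-SVP in the gas phase. The series closes with a barrier of 41.1 kcal/mol in electronic energy above the separated molecules at ωB97M-V/def2-TZVP//B3LYP-D3(BJ)/def2-SVP in the gas phase.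

How do the two sides of the reaction compare in energy? The computed values begin with a reaction energy of -1.8 kcal/mol in electronic energy between the separate, relaxed molecules of the two sides at B3LYP-D3(BJ)/def2-SVP in the gas phase. Then comes a reaction energy of -2.3 kcal/mol in electronic energy between the separate, relaxed molecules of the two sides at B3LYP/def2-SVP//B3LYP-D3(BJ)/def2-SVP in the gas phase. The third value is a reaction energy of 0.9 kcal/mol in electronic energy between the separate, relaxed molecules of the two sides at M06-2X/def2-TZVP//B3LYP-D3(BJ)/def2-SVP in the gas phase. The fourth is a reaction energy of 0.1 kcal/mol in electronic energy between the separate, relaxed molecules of the two sides at ωB97M-V/def2-TZVP//B3LYP-D3(BJ)/def2-SVP in the gas phase.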